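I look at the groups first. In `CC/[CH:1]=[CH:8]/[C:3](C)=[CH2:5].O=C[CH:4]=[CH2:9]>>CC[C@H:1]1[CH:8]=[C:3](C)[CH2:5][CH2:9][C@@H:4]1C=O` an ethyl group sits on C1 and a methyl group sits on C3. A formyl group sits on C4. C5 and C9 are methylene ends with no substituent. C1 and C5 are the two ends of the diene, and C4 and C9 are the two carbons of the other partner's double bond.

I commit to the bonds. C5-C9 forms. C1-C4 forms. C3-C8 rises to a double bond. C5-C3, C8-C1 and C9-C4 each drop to a single bond. The product carries a six-membered ring.

The step drawn here, read from left to right, is a Diels-Alder reaction.

The transition state I follow is exo, with the formyl group s-cis to the reacting double bond beside it.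

How high should it be? The forecaster reasoned that the formyl group would pull electron density away from C9. It reasoned that the ethyl and methyl groups would enrich the diene. The forecaster judged that both substituents would steer the same way, so that the electronic preference would be fully used. The forecaster concluded that the barrier should lie below that of an unsubstituted diene.

How far down should the product lie? The forecaster reasoned that two pi bonds would become two sigma bonds, so the step should be strongly downhill. It expected the neighbouring ethyl and formyl groups to trim that slightly.

Now I need numbers. Unless the sentence names something else, read every energy as electronic energy at ωB97M-V/def2-TZVP on geometries from B3LYP-D3(BJ)/def2-SVP in the gas phase and every barrier as measured from the separated molecules.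

The calculation lands on a barrier of 17.0 kcal/mol at ωB97M-V/def2-TZVP//B3LYP-D3(BJ)/def2-SVP in the gas phase, in electronic energy, above the separated molecules. The blind forecast of 18.0 kcal/mol for the barrier in electronic energy above the separated molecules at ωB97M-V/def2-TZVP//B3LYP-D3(BJ)/def2-SVP in the gas phase turned out 1.0 kcal/mol too high, which counts as a hit.

From where do I count? Two zeros are on offer: the separated molecules and the complex of the two partners. I take the complex now, and it yields a barrier of 16.7 kcal/mol at ωB97M-V/def2-TZVP//B3LYP-D3(BJ)/def2-SVP in the gas phase, in electronic energy, above the complex of the two partners.

I go back to the method that made the geometries and compare the same two zeros there. Counted from the complex of the two partners the barrier in electronic energy at B3LYP-D3(BJ)/def2-SVP in the gas phase is 1.4 kcal/mol higher than counted from the separated molecules. One caution: in a basis of this size each partner borrows the other's basis functions once the two are close, which lowers the complex and the transition state by a few kcal/mol against the separated molecules (basis-set superposition).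

Next I keep the structures and change the method. Level after level on the same structures (the saddle point and the minima on both sides, from B3LYP-D3(BJ)/def2-SVP), the barrier in electronic energy above the separated molecules in the gas phase reads 9.3 kcal/mol at B3LYP-D3(BJ)/def2-SVP, 7.4 kcal/mol at PBE0-D3(BJ)/def2-SVP, 10.0 kcal/mol at PBE0-D3(BJ)/def2-TZVP, 15.1 kcal/mol at ωB97X-D/6-311+G(d,p) and 17.0 kcal/mol at ωB97M-V/def2-TZVP.

I take the shifts one at a time. With B3LYP-D3(BJ)/def2-SVP as the reference, PBE0-D3(BJ)/def2-SVP//B3LYP-D3(BJ)/def2-SVP gives a barrier, counted from the separated molecules, that is 1.9 kcal/mol lower, in electronic energy in the gas phase. Next, with B3LYP-D3(BJ)/def2-SVP as the reference, PBE0-D3(BJ)/def2-TZVP//B3LYP-D3(BJ)/def2-SVP moves the barrier, counted from the separated molecules, by no more than 0.7 kcal/mol, in electronic energy in the gas phase: the two values count as about the same. And for the last one, with B3LYP-D3(BJ)/def2-SVP as the reference, ωB97X-D/6-311+G(d,p)//B3LYP-D3(BJ)/def2-SVP gives a barrier, counted from the separated molecules, that is 5.8 kcal/mol higher, in electronic energy in the gas phase.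

I turn to the medium. For acetonitrile, the barrier, counted from the separated molecules, moves by 0.1 kcal/mol on the way from the gas phase into a conductor-like polarizable continuum model of acetonitrile, at B3LYP-D3(BJ)/def2-SVP, in electronic energy: the two values count as about the same; the barrier, counted from the separated molecules, moves by 0.1 kcal/mol on the way from the gas phase into the SMD (solvation model based on density) continuum model of acetonitrile, at B3LYP-D3(BJ)/def2-SVP, in electronic energy: the two values count as about the same. For toluene, the barrier, counted from the separated molecules, moves by 0.1 kcal/mol on the way from the gas phase into a conductor-like polarizable continuum model of toluene, at B3LYP-D3(BJ)/def2-SVP, in electronic energy: the two values count as about the same; the barrier, counted from the separated molecules, moves by 0.3 kcal/mol on the way from the gas phase into the SMD (solvation model based on density) continuum model of toluene, at B3LYP-D3(BJ)/def2-SVP, in electronic energy: the two values count as about the same.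

Now I go to where the step leads. The two sides differ by a -44.4 kcal/mol reaction energy at ωB97M-V/def2-TZVP//B3LYP-D3(BJ)/def2-SVP in the gas phase, in electronic energy, between the separate, relaxed molecules of the two sides. The path ends with a -44.7 kcal/mol reaction energy at ωB97M-V/def2-TZVP//B3LYP-D3(BJ)/def2-SVP in the gas phase, in electronic energy, between the minima at the two ends of the path. I also note a -42.0 kcal/mol reaction energy at B3LYP-D3(BJ)/def2-SVP in the gas phase, in electronic energy, between the minima at the two ends of the path. The blind forecast of -38.0 kcal/mol for the reaction energy in electronic energy between the separate, relaxed molecules of the two sides at ωB97M-V/def2-TZVP//B3LYP-D3(BJ)/def2-SVP in the gas phase turned out 6.4 kcal/mol too high.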